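In `O=[S:7]1(=O)[CH2:8][C:6](c2ccccc2F)=[C:9](C(F)(F)F)[CH2:4]1>>O=[S:7]=O.Fc1ccccc1[C:6](=[CH2:8])[C:9](C(F)(F)F)=[CH2:4]`, the bonds to deal with are C8-S7 and C4-S7, and both break. The step drawn here, read from left to right, is a cheletropic loss of sulfur dioxide from a 3-sulfolene to a diene.

The starting material is a five-membered ring made of one sulfur and four carbons. Its sulfur, S7, carries two oxygens on double bonds and has a methylene carbon on either side, C8 and C4. Each of those methylene carbons is joined onward to one end of the carbon-carbon double bond of the ring: C8 to C6, and C4 to C9. C6 carries a phenyl ring with a fluorine in the ortho position, and C9 carries a trifluoromethyl group. Neither C6 nor C9 bears a hydrogen. The two bonds to sulfur differ as drawn: C8-S7 lies one atom away from the aryl-bearing carbon, and C4-S7 lies one atom away from the carbon with the trifluoromethyl group.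

The product side has two separate molecules. One is sulfur dioxide, which is S7 with its two oxygens and no bond to carbon. The other is an open-chain diene, a row of four carbons running C8, C6, C9, C4, with a methylene group at each end. In that chain, C8-C6 rises to a double bond, and C9-C4 rises to a double bond. C6-C9, the double bond of the ring, drops to a single bond.

Reaction energies are differences between the separate, relaxed molecules of the two sides; the geometries come from B3LYP-D3(BJ)/def2-SVP and stay the same at both levels; the energies are electronic, in the gas phase. At B3LYP-D3(BJ)/def2-SVP this step's reaction energy is 8.8 kcal/mol; at ωB97M-V/def2-TZVP it is 17.1 kcal/mol, a shift of +8.3 kcal/mol. Among the 493 steps counted for this class, the median shift is +8.8 kcal/mol, with eight of ten between +7.6 kcal/mol and +10.1 kcal/mol; this step, one of those counted, lies inside that span. Given a further step of the class, add 8.8 kcal/mol to its reaction energy at B3LYP-D3(BJ)/def2-SVP to estimate the one at ωB97M-V/def2-TZVP, give or take 1.3 kcal/mol, that span's farthest reach from its median; it is the shift's spread that the margin measures: how near either level comes to the true value is another matter. Worked on this step, 8.8 kcal/mol plus 8.8 kcal/mol makes 17.6 kcal/mol; the calculation at ωB97M-V/def2-TZVP has 17.1 kcal/mol, a gap of 0.5 kcal/mol, inside the margin.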